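`C[SiH:1](C)[CH2:4][C:2](c1ccccc1Cl)=[O:5]`

Let's start with what you can read off the drawing. Si1 carries two methyl groups and one hydrogen, and its fourth bond goes to the methylene carbon C4. C4 is joined to the carbonyl carbon C2, C2 holds O5 by a double bond, and C2 also bears a benzene ring with a chlorine on the ring carbon next to the point of attachment. Here is the reaction as drawn: `C[SiH:1](C)[CH2:4][C:2](c1ccccc1Cl)=[O:5]>>C[SiH:1](C)[O:5][C:2](c1ccccc1Cl)=[CH2:4]`. As drawn, from left to right, this step is a 1,3-shift of a silyl group from carbon to oxygen. What has to change? Si1-O5 forms and Si1-C4 breaks. C2-O5 drops to a single bond, and C4-C2 rises to a double bond.

What would you expect from these structures alone? One would expect a single continuous event with Si1 partly bonded to C4 and O5 at once. The forecaster reasoned that no stable intermediate would be available, so the path should run in one stage. The forecaster argued that silicon would accept extra coordination readily, so a lone pair on O5 should reach Si1 first. The Si1-O5 bond should then run ahead of the Si1-C4 break. The forecaster reasoned that trading a silicon-carbon bond for a stronger silicon-oxygen bond would make the step downhill; it concluded that the transition state would be early. The forecaster guessed a barrier height from the partial charge separation that the shift should carry.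

Now let us walk the path. For the energies, barriers are counted from the minimum at the reactant end of the path; unless something else is named they are given in electronic energy, in the gas phase, at B3LYP-D3(BJ)/def2-SVP. For the bonds, by bond order is meant the Wiberg bond order in the IAO basis, by charge the IAO charge.

Look at Si1 and its bonds to O5 and C4: 50% into the stretch of the path in which the bonds change, the electronic energy at B3LYP-D3(BJ)/def2-SVP in the gas phase stands at 32.0 kcal/mol above the minimum at the reactant end of the path; Si1-O5 is 1.99 Å long (bond order 0.38), Si1-C4 is 2.23 Å long (0.45). Where does the transition state lie? The transition state comes at 55% of the stretch of the path in which the bonds change. The blind forecast that the transition state would be early does not hold: judged by how far the bond changes have come at the transition state, 55% on average (under 40% early, over 60% late), the transition state is central; the per cent of the stretch says where it lies on the way, which is another measure.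

How high is that pass? The calculation gives a barrier of 29.2 kcal/mol in electronic energy above the minimum at the reactant end of the path at ωB97M-V/def2-TZVP//B3LYP-D3(BJ)/def2-SVP in the gas phase. Beside it stands a barrier of 32.3 kcal/mol in electronic energy above the minimum at the reactant end of the path at B3LYP-D3(BJ)/def2-SVP in the gas phase. The blind forecast of 27.0 kcal/mol for the barrier in electronic energy above the minimum at the reactant end of the path at B3LYP-D3(BJ)/def2-SVP in the gas phase was 5.3 kcal/mol too low.

Do Si1-O5 and Si1-C4 change together or one after the other? Si1-O5 is half changed at 51% of the stretch of the path in which the bonds change, and Si1-C4 is half changed at 53% of that stretch. At the transition state, Si1-O5 and Si1-C4 are about equally far along. The blind forecast that Si1-O5 would change before Si1-C4 along the path stays open: the calculation does not settle it. As for the shape of the path, the forecast that the path would run in one stage holds: along the path the bonds change in one stage.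

Now return to Si1, O5 and C4 once more: 99% into the stretch of the path in which the bonds change, the electronic energy at B3LYP-D3(BJ)/def2-SVP in the gas phase stands at 15.0 kcal/mol above the minimum at the reactant end of the path; Si1-O5 is 1.75 Å long (bond order 0.70), Si1-C4 is 2.74 Å long (0.04). The point at 99% of that stretch is not the path's end: its energy stands 22.4 kcal/mol above the minimum at the product end of the path. The step as a whole has a reaction energy of -7.4 kcal/mol in electronic energy between the minima at the two ends of the path at B3LYP-D3(BJ)/def2-SVP in the gas phase.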